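In `[CH:9]#[CH:7].C[B:2](Br)[Br:8]>>C[B:2](Br)/[CH:9]=[CH:7]\[Br:8]`, two bonds have to be made, C9-B2 and C7-Br8, and one has to be broken, B2-Br8.

As drawn, from left to right, this step is a haloboration of an alkyne, boron and the halogen adding to one side over four centres.

The alkyne `[CH:9]#[CH:7]` carries one hydrogen on each of C9 and C7, and nothing but the labels tells these two carbons apart. Its partner `C[B:2](Br)[Br:8]` is a neutral boron compound in which B2 carries a methyl group and two bromine atoms, with Br8 the one of the pair that changes its partner. The product `C[B:2](Br)/[CH:9]=[CH:7]\[Br:8]` is an alkene, with boron on C9 and bromine on C7. The C9-C7 bond is drawn triple on the reactant side and double on the product side. Across that double bond, the drawing places B2 and Br8 cis to each other. B2 has three bonds on both sides of the step and no formal charge, with C9 taking the place that Br8 held.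

In this class two molecules become one; both reaction energies are differences between the separate, relaxed molecules of the two sides, product side less reactant side; geometries, harmonic frequencies and energies are all computed at B3LYP-D3(BJ)/def2-SVP in the gas phase; each species counts as an ideal gas at 1 atm, 298.15 K.

In electronic energy the reaction energy is -26.0 kcal/mol, in free energy -12.7 kcal/mol: this step's correction comes to +13.3 kcal/mol.

Two molecules end as one, so free motion has turned into vibration: the entropy term alone comes to +10.7 kcal/mol; the remaining +2.6 kcal/mol of the correction comes from zero-point energy and thermal enthalpy.

Whatever the class, over 22,021 computed steps in which two molecules become one, the largest with 28 non-hydrogen atoms, the middle one of the corrections is +18.1 kcal/mol; four in five stay between +16.1 kcal/mol and +19.7 kcal/mol; without a class to go by, the estimate is the electronic reaction energy plus 18.1 kcal/mol, give or take 2.0 kcal/mol. That count is mostly of cycloadditions, though, and a whole class of any kind can lie outside its margin, often at about 15 kcal/mol.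

Within the class, over 62 counted steps, the correction has its median at +13.7 kcal/mol; +12.6 kcal/mol to +14.6 kcal/mol holds four of five; this step's own correction lies inside that range.

On a further step of the class the estimate of the reaction energy in free energy is its electronic reaction energy plus 13.7 kcal/mol, give or take 1.1 kcal/mol, that range's farthest reach from its median; what the margin covers is the correction's spread, not the error of a reaction energy.

For this step the coarser estimate is -7.9 kcal/mol, the computed value -12.7 kcal/mol: 4.8 kcal/mol away, outside the coarser rule's margin of 2.0 kcal/mol.

By the class's rule the estimate is -26.0 kcal/mol plus 13.7 kcal/mol, or -12.3 kcal/mol: a gap of 0.4 kcal/mol to the computed -12.7 kcal/mol, inside that rule's margin of 1.1 kcal/mol; the nearer estimate is the class's.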